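A carbonyl group and a diazo group stand side by side at the reacting atoms of the step drawn as `O=[C:7]([CH:6]=[N+:1]=[N-:3])[CH2:4]Cc1c(F)c(F)c(F)c(F)c1F>>[N:3]#[N:1].O=[C:7]=[CH:6][CH2:4]Cc1c(F)c(F)c(F)c(F)c1F`. As drawn, from left to right, this step is a Wolff rearrangement. The reactant `[N-:3]=[N+:1]=[CH:6][C:7](=O)[CH2:4]Cc1c(F)c(F)c(F)c(F)c1F` is a diazo ketone. Its carbonyl carbon C7 bears the oxygen and has two carbon neighbours: C6, the diazo carbon, and C4, a methylene carbon. C6 carries one hydrogen and is bonded to N1, and N1 is bonded in turn to the terminal nitrogen N3. The drawing places a formal positive charge on N1 and a formal negative charge on N3. C4 carries two hydrogens and is joined to a second methylene group, which links the chain to a benzene ring. The ring has six carbon atoms, and five of them bear fluorine. Two molecules stand on the product side. One is dinitrogen, `[N:3]#[N:1]`, which consists of N1 and N3, drawn with a triple bond here and with a double bond in the reactant. The other is the ketene `O=[C:7]=[CH:6][CH2:4]Cc1c(F)c(F)c(F)c(F)c1F`, in which C7 is bonded to the oxygen and to C6, with a double bond to each. C6 there carries its hydrogen and C4. The new bond is C4-C6. C4-C7 is lost, and C6-N1 breaks. C7-C6 rises to a double bond. Neither product carries a formal charge. A reaction energy is the difference between the separate, relaxed molecules of the two sides; the comparison is of electronic energies in the gas phase; one set of geometries, optimised at B3LYP-D3(BJ)/def2-SVP, serves both levels. This step's reaction energy reads -22.4 kcal/mol at B3LYP-D3(BJ)/def2-SVP and -28.1 kcal/mol at B3LYP-D3(BJ)/def2-TZVP; that is a shift of -5.7 kcal/mol. For this class (110 counted steps), the shift has a median of -5.9 kcal/mol, eight of ten from -6.4 kcal/mol to -5.3 kcal/mol; this step is among those counted and lies inside that span. For a further step in this class, take 5.9 kcal/mol off the value at B3LYP-D3(BJ)/def2-SVP, and the result estimates that step's reaction energy at B3LYP-D3(BJ)/def2-TZVP, with a margin of 0.6 kcal/mol, as far as that span reaches from the median; such a margin covers the move from one level to the other and says nothing of the error left at the second. This step by the rule: -22.4 kcal/mol less 5.9 kcal/mol comes to -28.3 kcal/mol; at B3LYP-D3(BJ)/def2-TZVP the calculation gives -28.1 kcal/mol; the difference, 0.2 kcal/mol, is inside the margin.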